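The reactant end of the path holds two molecules, `CC1=CCCC=C1c1ccccn1` and `C#CCl`. Drawn with its labels, the step is `C[C:5]1=[CH:11][CH2:1][CH2:3][CH:7]=[C:2]1c1ccccn1.Cl[C:4]#[CH:8]>>C[c:5]1[cH:11][cH:1][cH:3][cH:7][c:2]1-c1ccccn1.Cl[CH:4]=[CH2:8]`. As drawn, from left to right, this step is a transfer of two hydrogens from a cyclohexadiene to an alkyne, drawn as one step.

The six-membered ring of the first molecule contains C5, C11, C1, C3, C7 and C2. C5 carries a methyl group and is double-bonded to C11; C2 carries a pyridine ring and is double-bonded to C7. Between these two double bonds stand the neighbouring ring carbons C1 and C3, each a methylene carbon with two hydrogens, of which H1 on C1 and H3 on C3 are the ones that move. The second molecule has a triple bond between C4 and C8; C4 carries the chlorine and C8 a hydrogen. The drawing asks for four changes in bonds to hydrogen: H1-C1 and C3-H3 break, and H1-C8 and H3-C4 form. Both hydrogens leave neighbouring carbons of one ring and arrive on the two carbons of one triple bond. In the drawn products the ring of C5, C11, C1, C3, C7 and C2 is a benzene ring that keeps its methyl group and its pyridine ring, and C4 and C8 are joined by a double bond.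

For the account of the path, the level is B3LYP-D3(BJ)/def2-SVP in the gas phase, the energies are given in electronic energy and a barrier is counted from the complex of the two partners, unless something else is named. Likewise, the charges are IAO charges and the bond orders are of Wiberg's kind, in the IAO basis.

Four bonds are to be watched: H1-C8 and H3-C4 on the side of the triple bond, H1-C1 and C3-H3 on the side of the ring. At 5% of the stretch of the path in which the bonds change, the electronic energy at B3LYP-D3(BJ)/def2-SVP in the gas phase is 16.8 kcal/mol above the complex of the two partners, with H1-C8 at 1.91 Å (bond order 0.06), H3-C4 at 1.93 Å (0.05), H1-C1 at 1.10 Å (0.88), C3-H3 at 1.11 Å (0.88).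

Where does the transition state lie? The transition state is reached at 45% of the stretch of the path in which the bonds change. The calculation assigns this saddle point a barrier of 27.4 kcal/mol at B3LYP-D3(BJ)/def2-SVP in the gas phase, in electronic energy, above the complex of the two partners. Beside it stands a barrier of 36.5 kcal/mol at ωB97M-V/def2-TZVP//B3LYP-D3(BJ)/def2-SVP in the gas phase, in electronic energy, above the complex of the two partners. The path has a single stage.

How far have the four bonds come at the saddle point? Early or late is judged here by the bond orders: on average the four forming and breaking bonds have come 31% of their way at the transition state (early under 40%, late over 60%), which makes it early; the place on the way, in per cent of the stretch, is a second measure.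

The bonds to read again are H1-C8, H3-C4, H1-C1 and C3-H3. At 51% of the stretch of the path in which the bonds change, the electronic energy at B3LYP-D3(BJ)/def2-SVP in the gas phase is 25.7 kcal/mol above the complex of the two partners, with H1-C8 at 1.48 Å (bond order 0.39), H3-C4 at 1.41 Å (0.42), H1-C1 at 1.31 Å (0.53), C3-H3 at 1.32 Å (0.50). At 51% of that stretch the path is not yet at its end: the energy there lies 89.5 kcal/mol above the minimum at the product end of the path. The step as a whole has a reaction energy of -63.8 kcal/mol at B3LYP-D3(BJ)/def2-SVP in the gas phase, in electronic energy, between the minima at the two ends of the path.

Do the bonds change together or one after the other? Along the path H3-C4 and H1-C8 change together, and along the path C3-H3 and H1-C1 change together.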